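Student: Which bonds change in these two reactions, and how do the two compare once the calculation is done?

Tutor: Begin with the drawings themselves: `[H]/[N:9]=[C:8](\N)[O:2][CH2:4][O:5][CH2:15]C>>[O:5]=[CH2:4].C[CH2:15][NH:9][C:8](N)=[O:2]` is the first reaction, and `C=C(C)[N:11]([C:12](=C)[OH:7])[NH2:10]>>[H]/[N:10]=[N+:11](\C(=C)C)[C-:12]=C.[OH2:7]` is the second reaction. Read each one from left to right, atom by atom, and keep each set of labels with its own reaction. In both drawings one molecule stands on the left and two stand on the right.

Take the first reaction now. What goes in is an isourea. C8 is its central carbon, and it carries three neighbours: N9 by a double bond, an amino group by a single bond, and O2 by a single bond. N9 bears one hydrogen. From O2 a chain runs on to the methylene carbon C4, then to O5, then to C15, which is the methylene carbon of an ethyl group. C4 therefore sits between two oxygens, O2 on one side and O5 on the other, and the ethyl group hangs on O5.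

Now look at the right-hand side. Formaldehyde stands there, built from C4 and O5 with the two hydrogens of C4. Beside it stands ethylurea, and in ethylurea the ethyl group sits on N9. So the ethyl group has moved from oxygen to nitrogen: the new bond C15-N9 forms and C15-O5 breaks. C4-O2 breaks as well, and with it the methylene unit parts from the urea part. Three other bonds change their order as drawn: C4-O5 rises to a double bond, C8-O2 rises to a double bond, and C8-N9 drops to a single bond. Counted as the drawing counts them, one bond forms and two break. The right-hand side has two carbon-oxygen double bonds that the reactant lacks, one in the formaldehyde and one in the urea, and the carbon-nitrogen double bond of the reactant is gone. Every hydrogen stays where it was: the one on N9 is on N9 in the urea too, and the methyl group and both methylene groups keep theirs. Walk along the reacting atoms from N9 through C8, O2, C4 and O5 to C15, and C15 joins back to N9: at the saddle point the reacting atoms form a ring of six atoms.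

The level is ωB97M-V/def2-TZVP on geometries from B3LYP-D3(BJ)/def2-SVP in the gas phase throughout; each barrier is counted from the minimum at the reactant end of the path. A frequency calculation at B3LYP-D3(BJ)/def2-SVP gives the zero-point and thermal terms; the temperature is 298.15 K. From electronic energy to free energy, the first reaction's barrier in kcal/mol reads 72.3 (electronic energy), 69.2 (zero-point energy added), 69.3 (enthalpy), 69.7 (free energy, harmonic, 1 atm), 69.4 (free energy, low modes after Grimme, 1 M).

The second reaction starts from a molecule with a nitrogen-nitrogen single bond at its centre. N11 carries three groups: the amino nitrogen N10, an isopropenyl group, and C12. N10 bears two hydrogens, and one of them is the named H10. C12 carries a terminal methylene by a double bond and the hydroxyl oxygen O7 by a single bond, so this end of the molecule is an enol. The left-hand side carries no formal charge anywhere.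

On the right stand water and a product with two formal charges, positive on N11 and negative on C12. Water holds O7, the hydroxyl hydrogen and H10. H10 has therefore travelled from N10 to O7: O7-H10 forms and N10-H10 breaks. C12-O7 breaks too, and C12 stays bound to N11 and to its methylene, with its oxygen gone. N11-N10 rises to a double bond, and N10 keeps its remaining hydrogen. The isopropenyl group stands on N11 on both sides of the arrow, unchanged. Again the count from the drawing is one bond that forms and two that break. Walk along H10, N10, N11, C12 and O7, and O7 joins back to H10: at the saddle point the reacting atoms form a ring of five atoms.

From electronic energy to free energy, the second reaction's barrier in kcal/mol reads 68.5 (electronic energy), 64.0 (zero-point energy added), 63.8 (enthalpy), 64.4 (free energy, harmonic, 1 atm), 64.2 (free energy, low modes after Grimme, 1 M).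

Go back to the left-hand side of each drawing, where one molecule goes in. From 1 atm to 1 M neither free-energy barrier moves: in each reaction one species becomes one saddle point. The low modes' treatment after Grimme moves the first reaction's barrier by about -0.4 and the second's by about -0.2 kcal/mol in the last step, apart from the standard state.

Compare the two drawings now. Each reaction has one bond that forms and two that break, and each gives two molecules. One product of the first reaction is formaldehyde, and one product of the second reaction is water. What travels is another matter: an ethyl group goes from oxygen to nitrogen in the first reaction, a hydrogen from nitrogen to oxygen in the second. The products of the first reaction carry no formal charges, and one product of the second reaction carries two. The reacting atoms close a ring of six in one case and of five in the other, and the two molecules bear different groups, an isourea with an ether link against an enol on a hydrazine. Next count the bonds to hydrogen. The isourea has one on N9, two on its amino group, two on C4, two on C15 and three on its methyl group, ten in all. The hydrazine has two on N10, one on O7, three on the methyl group of the isopropenyl group and two on each of its two terminal methylene carbons, again ten. All ten of the isourea stay intact. The hydrazine gives up one of its ten: N10-H10 breaks, and O7-H10 forms.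

Lay the two drawings side by side and one or more of the bonds that form or break in the second reaction end at a hydrogen atom, in the first reaction none does; both start from one molecule and end as more than one; the two are paired because their electronic barriers lie within 5.0 kcal/mol, their heavy atoms within three, they share no molecule and are not of one class. In electronic energy the first reaction's barrier is the higher by 3.8 kcal/mol, in free energy (low modes after Grimme, 1 M) by 5.2 kcal/mol: the gap has grown by 1.4 kcal/mol. Step by step, the first reaction's barrier less the second's changes by +1.4 with zero-point energy, by +0.3 on the way to enthalpy, by -0.2 on the way to free energy and by -0.1 kcal/mol in the last step: together +1.4 kcal/mol, from +3.8 kcal/mol in electronic energy to +5.2 kcal/mol in free energy (low modes after Grimme, 1 M); a plus raises the first reaction's barrier against the second's. The largest of the four parts is that of zero-point energy; among pairs of this kind (a hydrogen at the changing bonds in one reaction alone; both from one molecule to more than one) drawn as this one is, computed alike, in which one step leads at all, it is that step in 81 of every 100. With zero-point energy the second reaction's barrier changes by -4.5 and the first reaction's by -3.1 kcal/mol: the lower step, by 1.4 kcal/mol, is the second reaction's.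

The bond N10-H10 sits on the amino group of the hydrazine, between the hydrogen H10 and the nitrogen N10 that is joined to N11, and it breaks in the second reaction. The first reaction has ten modes above 2,500 cm-1 in the reactant and ten at the saddle point; the second has ten and nine; in both the first count equals the number of bonds to hydrogen atoms; in the second reaction one bond to hydrogen breaks, N10-H10, and one such mode is missing at the saddle point; in the first reaction none breaks and none is missing. Set the stretches of the bonds to hydrogen in both reactions apart from everything else, and the first reaction's zero-point step has -0.3 from the modes above 2,500 cm-1 and -2.8 kcal/mol from all other modes together, the second's -5.2 and +0.7 kcal/mol: the part of the modes above 2,500 cm-1 is the lower in the second reaction, by 4.9 kcal/mol. For the isourea and the hydrazine as drawn, as in 82 of 100 pairs of this kind, the reaction with a hydrogen among the atoms whose bonds form or break has the lower zero-point step; this share is counted over all pairs of the kind, and asks only which zero-point step is the lower. Stretches of bonds to hydrogen make up the modes above 2,500 cm-1; the second reaction's saddle point has one such stretch fewer than the reactant, that of the bond to hydrogen that breaks, and that stretch's zero-point energy comes off the barrier; of the 4.9 kcal/mol that the modes above 2,500 cm-1 put between the two zero-point steps, all other modes together take back 3.5 kcal/mol.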